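In `C[C:7]1=[CH:9]CC[CH:6]=[CH:1]1.FC(F)[CH:4]=[O:8]>>C[C:7]1=[CH:1][C@@H:6]2CC[C@H:9]1[O:8][C@@H:4]2C(F)F` a methyl group sits on C7, next to the reacting carbon C9, and a difluoromethyl group sits on the aldehyde carbon C4. The six-membered ring of `C[C:7]1=[CH:9]CC[CH:6]=[CH:1]1` carries the double bonds C7-C9 and C6-C1, joined through C1-C7, and two methylene groups complete the ring between C6 and C9.

What has to change? Two bonds form, C6-C4 and C9-O8. C4-O8, C7-C9 and C6-C1 each drop to a single bond, and C1-C7 rises to a double bond.

The step drawn here, read from left to right, is a hetero-Diels-Alder reaction of a diene with a heterodienophile.

What would one forecast from these structures alone? The forecaster reasoned that the two fluorines would pull electron density from the carbonyl group and make it a better partner for the diene. The methyl group should push electron density into the diene. The ring should hold the diene ready to react, at no conformational cost. The forecaster expected an ordinary barrier for an uncatalysed cycloaddition of an activated aldehyde. The forecaster reasoned that two pi bonds would be traded for two sigma bonds. A strong carbon-oxygen double bond and a bridged bicyclic product should keep the energy released smaller than in an all-carbon cycloaddition.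

How high is the barrier? The transition state in the calculation is endo, with the difluoromethyl group as reference, and its reacting atoms form a ring of six atoms. Here the level is ωB97M-V/def2-TZVP//B3LYP-D3(BJ)/def2-SVP in the gas phase, energies are told in electronic energy and a barrier is measured from the separated molecules, save where something else is named. The calculation gives a barrier that comes to 17.5 kcal/mol above the separated molecules, in electronic energy at ωB97M-V/def2-TZVP//B3LYP-D3(BJ)/def2-SVP in the gas phase. The blind forecast of 24.0 kcal/mol for the barrier in electronic energy above the separated molecules at ωB97M-V/def2-TZVP//B3LYP-D3(BJ)/def2-SVP in the gas phase lies 6.5 kcal/mol over the calculated value.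

What does that barrier become in other kinds of energy? Zero-point energy is the vibrational energy that a molecule keeps even in its lowest state. With that term in, the saddle point has a barrier that comes to 19.2 kcal/mol above the separated molecules, in electronic energy with zero-point energy at ωB97M-V/def2-TZVP//B3LYP-D3(BJ)/def2-SVP in the gas phase. Enthalpy comes next, with a barrier that comes to 18.5 kcal/mol above the separated molecules, in enthalpy at ωB97M-V/def2-TZVP//B3LYP-D3(BJ)/def2-SVP in the gas phase. Free energy then shows a barrier that comes to 32.3 kcal/mol above the separated molecules, in free energy (harmonic, 1 atm) at ωB97M-V/def2-TZVP//B3LYP-D3(BJ)/def2-SVP in the gas phase. A different treatment of the low modes yields a barrier that comes to 32.9 kcal/mol above the separated molecules, in free energy (low modes after Grimme, 1 atm) at ωB97M-V/def2-TZVP//B3LYP-D3(BJ)/def2-SVP in the gas phase. The other standard state, still harmonic, leads to a barrier that comes to 30.4 kcal/mol above the separated molecules, in free energy (harmonic, 1 M) at ωB97M-V/def2-TZVP//B3LYP-D3(BJ)/def2-SVP in the gas phase. Both changes at once arrive at a barrier that comes to 31.0 kcal/mol above the separated molecules, in free energy (low modes after Grimme, 1 M) at ωB97M-V/def2-TZVP//B3LYP-D3(BJ)/def2-SVP in the gas phase.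

Where does the step lead? The step has a -29.0 kcal/mol reaction energy between the separate, relaxed molecules of the two sides, in electronic energy at ωB97M-V/def2-TZVP//B3LYP-D3(BJ)/def2-SVP in the gas phase. The blind forecast of -16.0 kcal/mol for the reaction energy in electronic energy between the separate, relaxed molecules of the two sides at ωB97M-V/def2-TZVP//B3LYP-D3(BJ)/def2-SVP in the gas phase lies 13.0 kcal/mol over the calculated value. The path has a -25.2 kcal/mol reaction energy between the minima at the two ends of the path, in electronic energy at ωB97M-V/def2-TZVP//B3LYP-D3(BJ)/def2-SVP in the gas phase. The same two minima show a -21.6 kcal/mol reaction energy between the minima at the two ends of the path, in electronic energy at B3LYP-D3(BJ)/def2-SVP in the gas phase.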